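`O=[C:9]1[CH2:5][C@H:3](c2ccc(Br)cc2)[O:8]1>>O=[C:9]=[O:8].Brc1ccc([CH:3]=[CH2:5])cc1`

`COC(=O)[C@H:3]1[CH2:5][C:9](=O)[O:8]1>>COC(=O)[CH:3]=[CH2:5].O=[C:9]=[O:8]`

One class holds both reactions shown: taken from left to right as drawn, either one is a loss of carbon dioxide from a beta-lactone ([2+2] cycloreversion to an alkene).

Single change: C3 bears a 4-bromophenyl ring in the 4-bromophenyl member and a methoxycarbonyl group in the methoxycarbonyl member. Left-hand side of each: one molecule, a beta-lactone, its four-membered ring running C3, C5, C9, O8 and back to C3. C9 is the ring's carbonyl carbon, C5 a methylene, and C3 holds one hydrogen besides the changed group. Right-hand side of each: two molecules, carbon dioxide with C9 and O8 in it, and an alkene with C3 and C5 in it. The bond changes are the same in both members, so I note them once. Gone: C5-C9 and C3-O8, the two ring bonds that break. New on the right: a second bond between C5 and C3, so C5-C3 rises to a double bond, and a second bond between O8 and C9, so O8-C9 rises to a double bond. Position of the changed group: directly on C3, an atom whose bonds change, on both sides, a ring carbon on the left and an alkene carbon on the right. The bromine of the one group and the methoxy end of the other lie further off.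

For both members the reaction energy is taken between the separate, relaxed molecules of the two sides, right-hand side less left-hand side; gas phase and electronic energy are common to the four reaction energies; lower means more negative or less positive, and a lower member is named only where the two differ by more than 1.0 kcal/mol; the same structures, those optimised at B3LYP-D3(BJ)/def2-SVP, are used at both levels.

For the reaction energy at B3LYP-D3(BJ)/def2-SVP the calculation returns -11.7 kcal/mol for the 4-bromophenyl member and -13.9 kcal/mol for the methoxycarbonyl member; the difference comes to 2.2 kcal/mol, and the lower value belongs to the methoxycarbonyl member.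

The 4-bromophenyl member's reaction energy at B3LYP-D3(BJ)/def2-TZVP amounts to -16.9 kcal/mol, the methoxycarbonyl member's to -19.2 kcal/mol; the methoxycarbonyl member's reaction energy is the lower of the two, by 2.3 kcal/mol.

Run the methoxycarbonyl member's reaction forwards and the 4-bromophenyl member's backwards, on paper: the energy of that exchange is the methoxycarbonyl member's reaction energy less the 4-bromophenyl member's.

The step from B3LYP-D3(BJ)/def2-SVP to B3LYP-D3(BJ)/def2-TZVP changes the reaction energy of the 4-bromophenyl member by -5.2 kcal/mol and that of the methoxycarbonyl member by -5.3 kcal/mol; the difference reads -2.2 kcal/mol at B3LYP-D3(BJ)/def2-SVP and -2.3 kcal/mol at B3LYP-D3(BJ)/def2-TZVP and so changes by 0.1 kcal/mol.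

From 106 reactions of this class 196 pairs were formed and counted: the median shift of a reaction energy is 5.7 kcal/mol in size, the median change of a difference 0.3 kcal/mol; eight in ten differences change by 0.6 kcal/mol or less; a lower member is named at B3LYP-D3(BJ)/def2-SVP in 140 pairs; at B3LYP-D3(BJ)/def2-TZVP that member stays lower in 133, gives way in none, and the call is too close in 7; this pair was itself counted.

In the case of one more pair from this class, estimate the difference at B3LYP-D3(BJ)/def2-TZVP by the one at B3LYP-D3(BJ)/def2-SVP; eight times out of ten the two lie within 0.6 kcal/mol; the ranking is kept in 133 of 140 ranked pairs; single reaction energies are shifted at least twice as much, 5.7 kcal/mol against 0.3 kcal/mol in the median; whether either level is right in itself, these counts do not say.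

In this pair the difference changes by 0.1 kcal/mol, within the rule's 0.6 kcal/mol; the methoxycarbonyl member stays the lower member, at B3LYP-D3(BJ)/def2-SVP and at B3LYP-D3(BJ)/def2-TZVP.

How often such an estimate holds was counted on some computed cases of the class; for further cases it may hold less often.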